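In `C/[N:5]=[N+:9](\C)[N-:7]c1ccccc1.[CH2:2]=[CH2:4]>>C[N:5]1[N:9](C)[N:7](c2ccccc2)[CH2:4][CH2:2]1` two new bonds have to be made, N5-C2 and N7-C4, while N5-N9 drops to a single bond and C2-C4 drops to a single bond. The step drawn here, read from left to right, is a 1,3-dipolar cycloaddition of an azimine to an alkene. On the left stand two separate molecules. The azimine `C/[N:5]=[N+:9](\C)[N-:7]c1ccccc1` is an open chain of three nitrogens. N5 carries a methyl group and is doubly bonded to N9, the middle nitrogen. N9 carries another methyl group and a formal positive charge. N7, at the other end of the chain, is singly bonded to N9, carries a formal negative charge and bears a phenyl group. The alkene `[CH2:2]=[CH2:4]` is ethene, whose carbons C2 and C4 each hold two hydrogens and no other group. On the right stands one neutral molecule, `C[N:5]1[CH2:2][CH2:4][N:7](c2ccccc2)[N:9]1C`, with a ring of five atoms: three nitrogens in a row and two methylene carbons. The formal charges on N9 and N7 are gone on this side, and each of the three nitrogens has three single bonds. Each reaction energy is taken between the separate, relaxed molecules of the two sides; the geometries come from B3LYP-D3(BJ)/def2-SVP and stay the same at both levels; electronic energies in the gas phase are used throughout. For this step the calculation gives a reaction energy of -48.4 kcal/mol at B3LYP-D3(BJ)/def2-SVP and of -39.2 kcal/mol at B3LYP-D3(BJ)/def2-TZVP: the reaction energy shifts by +9.2 kcal/mol. Over 232 counted steps of this class, the median shift is +10.0 kcal/mol and eight of ten fall between +8.5 kcal/mol and +11.5 kcal/mol; among those counted, this step lies inside that span. With a further step of this class in hand, add 10.0 kcal/mol to the value at B3LYP-D3(BJ)/def2-SVP, and the result estimates its reaction energy at B3LYP-D3(BJ)/def2-TZVP, usually to within 1.5 kcal/mol (how far the span above reaches from its median); it is the shift's spread that the margin measures: how near either level comes to the true value is another matter. For this step the rule yields -48.4 kcal/mol plus 10.0 kcal/mol, that is -38.4 kcal/mol, where B3LYP-D3(BJ)/def2-TZVP gives -39.2 kcal/mol, 0.8 kcal/mol away, inside the margin.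

How often such an estimate holds was counted on some computed cases of the class; for further cases it may hold less often.

On the same geometries the more reliable ωB97M-V/def2-TZVP gives this step a reaction energy of -51.0 kcal/mol.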